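`O=c1o[cH:9][cH:4][cH:8][cH:1]1.COC(=O)[C:3]#[C:2]C(F)(F)F`

In the pyrone ring, C9 carries the ring oxygen and C1 stands next to the ring's carbonyl carbon, with C4 and C8 linking the two; on the alkyne, C3 bears the ester group and C2 bears the trifluoromethyl group. The reaction as drawn is `O=c1o[cH:9][cH:4][cH:8][cH:1]1.COC(=O)[C:3]#[C:2]C(F)(F)F>>COC(=O)[C:3]1=[C:2](C(F)(F)F)[C@H:1]2C(=O)O[C@@H:9]1[CH:4]=[CH:8]2`. The step drawn here, read from left to right, is a Diels-Alder reaction of a 2-pyrone with an alkyne. Two bonds form as drawn, C1-C2 and C9-C3, and C8-C4 gains double-bond character, while C2-C3 drops from a triple to a double bond, and C1-C8 and C4-C9 become single bonds. The ring oxygen and the carbonyl carbon stay joined and end up as a bridge across the new ring.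

From the structures, the alkyne would be strongly electron-poor, and that should pull the barrier below the one for an unactivated alkyne. Against this, the pyrone ring should have to give up its delocalization on the way to the bridged geometry. The forecaster judged that the balance of these two terms should set the height of the barrier. The forecaster reasoned that the new single bonds should carry the step downhill, and that the lost ring delocalization and the cost of the bridged lactone should spend part of that gain.

What follows is electronic energy at ωB97M-V/def2-TZVP on geometries from B3LYP-D3(BJ)/def2-SVP in the gas phase wherever nothing else is named, with each barrier counted from the separated molecules. For this saddle point the calculation gives a 16.2 kcal/mol barrier in electronic energy above the separated molecules at ωB97M-V/def2-TZVP//B3LYP-D3(BJ)/def2-SVP in the gas phase. On the height of the climb, the blind forecast of 22.0 kcal/mol for the barrier in electronic energy above the separated molecules at ωB97M-V/def2-TZVP//B3LYP-D3(BJ)/def2-SVP in the gas phase lies 5.8 kcal/mol over the calculated value.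

Zero-point energy is the vibrational energy that a molecule retains even in its lowest vibrational state. With this term the step has a 16.8 kcal/mol barrier in electronic energy with zero-point energy above the separated molecules at ωB97M-V/def2-TZVP//B3LYP-D3(BJ)/def2-SVP in the gas phase. Enthalpy brings a 16.5 kcal/mol barrier in enthalpy above the separated molecules at ωB97M-V/def2-TZVP//B3LYP-D3(BJ)/def2-SVP in the gas phase. Free energy opens with a 31.4 kcal/mol barrier in free energy (harmonic, 1 atm) above the separated molecules at ωB97M-V/def2-TZVP//B3LYP-D3(BJ)/def2-SVP in the gas phase. Turning to the treatment of low modes, the step shows a 31.7 kcal/mol barrier in free energy (low modes after Grimme, 1 atm) above the separated molecules at ωB97M-V/def2-TZVP//B3LYP-D3(BJ)/def2-SVP in the gas phase. The standard state comes next, with a 29.5 kcal/mol barrier in free energy (harmonic, 1 M) above the separated molecules at ωB97M-V/def2-TZVP//B3LYP-D3(BJ)/def2-SVP in the gas phase and a 29.8 kcal/mol barrier in free energy (low modes after Grimme, 1 M) above the separated molecules at ωB97M-V/def2-TZVP//B3LYP-D3(BJ)/def2-SVP in the gas phase.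

Across the levels, keeping the structures of the saddle point and of the minima on both sides as B3LYP-D3(BJ)/def2-SVP gave them, the barrier in electronic energy above the separated molecules in the gas phase is 11.8 kcal/mol at B3LYP-D3(BJ)/def2-SVP, 9.4 kcal/mol at PBE0-D3(BJ)/def2-SVP, 19.3 kcal/mol at ωB97X-D/def2-TZVP and 16.2 kcal/mol at ωB97M-V/def2-TZVP. Measured against the level of the geometry, going from B3LYP-D3(BJ)/def2-SVP to PBE0-D3(BJ)/def2-SVP//B3LYP-D3(BJ)/def2-SVP, in electronic energy in the gas phase, lowers the barrier, counted from the separated molecules, by 2.4 kcal/mol. Going from B3LYP-D3(BJ)/def2-SVP to ωB97X-D/def2-TZVP//B3LYP-D3(BJ)/def2-SVP, in electronic energy in the gas phase, raises the barrier, counted from the separated molecules, by 7.5 kcal/mol.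

Solvent models come last. Going from the gas phase to a conductor-like polarizable continuum model of acetonitrile at B3LYP-D3(BJ)/def2-SVP, in electronic energy, moves the barrier, counted from the separated molecules, by 0.0 kcal/mol, which counts as about the same, and going from the gas phase to the SMD (solvation model based on density) continuum model of acetonitrile at B3LYP-D3(BJ)/def2-SVP, in electronic energy, moves the barrier, counted from the separated molecules, by 0.5 kcal/mol, which counts as about the same. Going from the gas phase to a conductor-like polarizable continuum model of toluene at B3LYP-D3(BJ)/def2-SVP, in electronic energy, moves the barrier, counted from the separated molecules, by 0.0 kcal/mol, which counts as about the same, and going from the gas phase to the SMD (solvation model based on density) continuum model of toluene at B3LYP-D3(BJ)/def2-SVP, in electronic energy, moves the barrier, counted from the separated molecules, by 0.4 kcal/mol, which counts as about the same.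

The path ends with a reaction energy in electronic energy between the minima at the two ends of the path at ωB97M-V/def2-TZVP//B3LYP-D3(BJ)/def2-SVP in the gas phase that comes to -41.3 kcal/mol. The geometry's own level has a reaction energy in electronic energy between the minima at the two ends of the path at B3LYP-D3(BJ)/def2-SVP in the gas phase that comes to -37.1 kcal/mol. The two sides as separate molecules have a reaction energy in electronic energy between the separate, relaxed molecules of the two sides at ωB97M-V/def2-TZVP//B3LYP-D3(BJ)/def2-SVP in the gas phase that comes to -47.4 kcal/mol. The blind forecast of -28.0 kcal/mol for the reaction energy in electronic energy between the separate, relaxed molecules of the two sides at ωB97M-V/def2-TZVP//B3LYP-D3(BJ)/def2-SVP in the gas phase lies 19.4 kcal/mol over the calculated value.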